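Look at the board with me: `[C@H]1(n2cc(C)c([nH]c2=O)=O)C[C@@H]([C@](O1)(CO)n1cc(-c2ccsc2)nn1)[OH:8].[C:7](=O)([n+:6]1ccn(c1)C)C.C([O-:5])(=O)C>>c1(C)cn(c(=O)[nH]c1=O)[C@@H]1O[C@@](CO)(n2cc(nn2)-c2cscc2)[C@@H]([O:8][C:7](C)=O)C1.[OH:5]C(=O)C.Cn1c[n:6]cc1`. The forecaster thought that the cationic ring would make C7 very electrophilic and N6 an excellent leaving group. In kind, the step is an acyl transfer from an acyl imidazolium ion to an alcohol, with a carboxylate taking the proton. You can read the labels off the drawing. O8 carries H8 in the substrate, C7 is the acetyl carbon of the acetyl methylimidazolium and is bonded to N6 of its ring, and O5 belongs to the acetate. Across the arrow, O8-C7 and H8-O5 form, while C7-N6 and O8-H8 break.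

What would the oxygen do? The forecaster reasoned that acetate in the gas phase would be a very strong base and would make O8 strongly nucleophilic in the reactant. The forecaster expected a price for this. The reactant should be a well-stabilised ion pair, and part of that stabilisation would have to be given up as the charge was neutralised. It judged that the quaternary ring carbon beside the carbon bearing O8 would add a further penalty. What height should all that allow? The forecaster concluded that the activation of C7 would outweigh these costs.

And the transition state? The forecaster reasoned that the alcohol would be a poor nucleophile until its proton had largely moved. H8-O5 should therefore be nearly formed, though somewhat longer than a normal hydroxyl bond. O8-C7 was expected to stay long beside a finished ester bond, because the activated carbonyl would need only partial engagement.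

Now turn to the calculation. Energies and coordinates were produced by OrbMol v2 (a neural network potential). The potential imitates ωB97M-V/def2-TZVPD. A small network taught on similar steps at the potential's target DFT level corrected each electronic energy. Barriers count from the reactant-side minimum, in gas-phase electronic energy; at the start of the path the molecules form a single complex.

What does the step give overall? You get a reaction energy that comes to -20.4 kcal/mol between the two end minima, the products lying together as one complex.

How high is the climb? The computation yields a 7.1 kcal/mol barrier. The blind guess of 9.0 kcal/mol for the barrier proved 1.9 kcal/mol too high. The start is one located arrangement of the partners, in one conformer, which need not be the lowest.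

What of the bonds that break? In the reactant you see C7-N6 measuring 1.45 Å in the path's first minimum, and the transition state then has C7-N6 of length 1.49 Å in the transition state. For the bond to the proton, the reactant has O8-H8 at 1.00 Å at the start of the path, and the saddle point has O8-H8 measuring 1.32 Å at the saddle point.

How far has each bond changed? Wiberg bond orders stem from GFN2-xTB. The computed saddle point shows C7-N6 with a bond order of 0.86 in the transition state and O8-H8 with a bond order of 0.26. On the forming side, the same structure has O8-C7 with a bond order of 0.24 and H8-O5 with a bond order of 0.56.

Take the new ester bond. The product carries O8-C7 of length 1.35 Å at the end of the path, and the optimised transition state has O8-C7 of length 2.11 Å in the transition structure. The forecast of 1.80 Å for O8-C7 turned out 0.31 Å too short.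

And the proton on acetate? In the product you read H8-O5 measuring 1.01 Å in the path's last minimum, and the saddle point shows H8-O5 at 1.12 Å in the transition structure. The forecast of 1.20 Å for H8-O5 proved 0.08 Å too long. The electronic energies contain no zero-point energy, while a hydrogen moves in this step. A hydrogen bond that is not drawn joins the former H8 to N6 at the end. At the end of this path the imidazole has left the carbon; a shallow tetrahedral adduct on the way is not ruled out at the reference level.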